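`C[C:9]#[CH:7].Fc1ccccc1[S:3][OH:2]`

The bonds to be made and broken run between C9, C7, S3, O2 and H2, the named atoms of `C[C:9]#[CH:7].Fc1ccccc1[S:3][OH:2]>>C/[CH:9]=[CH:7]/[S@@:3](c1ccccc1F)=[O:2]`. The step drawn here, read from left to right, is a syn addition of a sulfenic acid to an alkyne over five centres, giving the vinyl sulfoxide. What do you have on the left? You have two molecules. `[CH:7]#[C:9]C` is propyne: C7 is the alkyne end and carries one hydrogen, C9 carries the methyl group, and C9-C7 is drawn as a triple bond. `[OH:2][S:3]c1ccccc1F` is the sulfenic acid: S3 carries O2 and an aromatic ring, O2 carries H2, and a fluorine sits on the ring carbon next to the one bound to S3. Which bonds change? Two bonds form: C9-H2 at the carbon with the methyl group, and C7-S3 at the alkyne end. One breaks: O2-H2. What is new in `C/[CH:9]=[CH:7]/[S@:3](=[O:2])c1ccccc1F`? C9-C7 is a double bond there, drawn with the methyl group and S3 on opposite sides of it. The sulfur now carries three groups, namely C7, the aromatic ring and O2, and you see its bond to oxygen drawn as a double bond. S3 is a stereocentre, drawn as one configuration. The two barriers told here count from the separated molecules; in this class two molecules meet at the saddle point; all at B3LYP-D3(BJ)/def2-SVP, geometries and harmonic frequencies too, as ideal gases at 298.15 K and 1 atm each. A free energy of activation holds more than the electronic barrier: the changes in zero-point energy and thermal enthalpy, and the entropy change times minus the temperature. This step has an electronic barrier of 11.2 kcal/mol; in free energy it stands at 20.7 kcal/mol: a correction of +9.5 kcal/mol. Two molecules become one unit at the saddle point, so free motion turns into vibration: the entropy term alone comes to +11.5 kcal/mol. 338 of this class's steps give a median correction of +10.7 kcal/mol; their middle four fifths span +9.4 kcal/mol to +12.2 kcal/mol; the step told here lies inside that range. Adding 10.7 kcal/mol to the electronic barrier of each of these steps gave the one in free energy to within 1.5 kcal/mol in at least four cases in five: the margin to keep. This step's own sum, 21.9 kcal/mol, misses the computed 20.7 kcal/mol by 1.2 kcal/mol: inside the margin.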